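Next to the reacting atoms in `C[C:8](=[O:6])[CH:10]=[C:9]=[O:3].CC(C)[CH:4]=[O:5]>>CC(C)[C@H:4]1[O:6][C:8](C)=[CH:10][C:9](=[O:3])[O:5]1` stand a methyl group on C8 and an isopropyl group on C4. As drawn, from left to right, this step is a [4+2] cycloaddition of an alpha-oxoketene with a carbonyl compound to a 1,3-dioxin-4-one. On the left, `C[C:8](=[O:6])[CH:10]=[C:9]=[O:3]` carries its ketone oxygen O6 on C8, and C8 is joined through C10, which bears one hydrogen, to the ketene carbon C9, whose terminal oxygen is O3. The other reactant, `CC(C)[CH:4]=[O:5]`, is an aldehyde: C4 bears one hydrogen and the isopropyl group and is double-bonded to O5. On the right, `C[C:8]1=[CH:10][C:9](=[O:3])[O:5][C@@H:4](C(C)C)[O:6]1` is a six-membered ring of two oxygens and four carbons, in the sequence C4, O6, C8, C10, C9, O5. Two bonds form, O6-C4 and C9-O5, and none breaks. C8-C10 rises to a double bond, and O6-C8, C10-C9 and C4-O5 each drop to a single bond. In the product, C9 carries O3 as a carbonyl oxygen outside the ring and is bonded to the ring oxygen O5. C4 holds O5, O6, one hydrogen and the isopropyl group, and it is a stereocentre. A reaction energy is the difference between the separate, relaxed molecules of the two sides; both levels are run on one set of geometries, from B3LYP-D3(BJ)/def2-SVP; the comparison is of electronic energies in the gas phase. For this step the calculation gives a reaction energy of -29.3 kcal/mol at B3LYP/def2-SVP and of -34.7 kcal/mol at B3LYP-D3(BJ)/def2-SVP: a shift of -5.4 kcal/mol. Over 473 counted steps of this class, the median shift is -6.1 kcal/mol, with eight of ten between -7.6 kcal/mol and -4.3 kcal/mol; this step, one of those counted, lies inside that span. As to a further step of the class, its reaction energy at B3LYP/def2-SVP less 6.1 kcal/mol stands for the one at B3LYP-D3(BJ)/def2-SVP, usually to within 1.8 kcal/mol (how far the span above reaches from its median); that margin is on the change of level alone. Worked on this step, -29.3 kcal/mol less 6.1 kcal/mol makes -35.4 kcal/mol, where B3LYP-D3(BJ)/def2-SVP gives -34.7 kcal/mol, 0.7 kcal/mol away, inside the margin.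

How often such an estimate holds was counted on some computed cases of the class; for further cases it may hold less often.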